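`C[C:9]1(C)[C:5](=O)[O:4][C@@H:3]1CC#N>>C[C:9](C)=[CH:3]CC#N.O=[C:5]=[O:4]`

`C[C:9]1(C)[C:5](=O)[O:4][C@@H:3]1c1ccncc1>>C[C:9](C)=[CH:3]c1ccncc1.O=[C:5]=[O:4]`

The two reactions shown share their class: either one, taken from left to right as drawn, is a loss of carbon dioxide from a beta-lactone ([2+2] cycloreversion to an alkene).

The one change between the two reactions is the group on C3: a cyanomethyl group in the cyanomethyl member, a 4-pyridyl group in the 4-pyridyl member. Each left-hand side is a single molecule built on a four-membered ring. The ring atoms are C3, O4, C5 and C9, and C5 bears the carbonyl oxygen. Each right-hand side holds two molecules: carbon dioxide, made up of C5, O4 and the carbonyl oxygen, and an alkene with C9 and C3 as its double-bonded carbons. In both members, the bonds C9-C5 and C3-O4 are lost, C9-C3 rises to a double bond and O4-C5 rises to a double bond. The changed group stands directly on C3, an atom whose bonds change, on both sides of each reaction. In the cyanomethyl member a methylene carbon joins C3, and the cyano group lies one atom further off. In the 4-pyridyl member a ring carbon joins C3, and the ring nitrogen, opposite that carbon, lies further off.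

Lower means further towards the negative; at 1.0 kcal/mol or less apart, two reaction energies are too close to call; reactants and products keep their gas-phase structures, and the solvent model is applied to these in a single-point calculation; for both members the reaction energy is taken between the separate, relaxed molecules of the two sides, right-hand side less left-hand side; only the medium changes; the reaction energies stay electronic and at B3LYP-D3(BJ)/def2-SVP.

The cyanomethyl member has a reaction energy of -9.1 kcal/mol in the gas phase, the 4-pyridyl member one of -10.9 kcal/mol; the two differ by 1.8 kcal/mol, with the 4-pyridyl member the lower.

In a conductor-like polarizable continuum model of acetonitrile, -7.0 kcal/mol is computed as the reaction energy of the cyanomethyl member, -8.5 kcal/mol as that of the 4-pyridyl member: a difference of 1.5 kcal/mol, and the 4-pyridyl member lies lower.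

The difference, the 4-pyridyl member's reaction energy less the cyanomethyl member's, is itself a reaction energy: that of a formal exchange, the 4-pyridyl member's reaction run forwards and the cyanomethyl member's run backwards.

The shifts from the gas phase to the conductor-like model of acetonitrile are +2.1 kcal/mol (the cyanomethyl member) and +2.4 kcal/mol (the 4-pyridyl member); with its sign, the difference is -1.8 kcal/mol before and -1.5 kcal/mol after the change, 0.3 kcal/mol apart.

Within the class (196 counted pairs from 106 reactions), by size, reaction energies shift by 2.7 kcal/mol in the median and differences change by 0.6 kcal/mol; eight in ten differences change by no more than 1.0 kcal/mol; 140 pairs can be ranked in the gas phase, and in the conductor-like model of acetonitrile the ranking is unchanged in 120, reversed in none and lost, as too close, in 20; this pair is part of that count.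

In the case of one more pair from this class, carry the difference in the gas phase over unchanged; eight times out of ten the difference in the conductor-like model of acetonitrile lies within 1.0 kcal/mol of that; the lower member stays the lower in 120 of 140 pairs that can be ranked; single reaction energies are shifted at least twice as much, 2.7 kcal/mol against 0.6 kcal/mol in the median; whether the continuum model is right in itself, these counts do not say.

This pair's own difference changes by 0.3 kcal/mol between the two settings, within the rule's 1.0 kcal/mol; the ranking is the same both times: the 4-pyridyl member lies lower in the gas phase and in the conductor-like model of acetonitrile.

How often such an estimate holds was counted on some computed cases of the class; for further cases it may hold less often.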